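How high is the barrier when this ring starts to move? Good question, and the drawing is the place to begin: `O=S(=O)(/C=C/c1ccc(O)c(O)c1)[CH2:5][C@@H:6]1[CH2:1][CH2:4][CH2:2][CH2:3][O:7]1`. Put a finger on C6 and walk around the saturated ring: C6-C1-C4-C2-C3-O7, and from O7 back to C6. That ring holds a lone oxygen, O7, and its other members are carbons. C6 carries C5, a methylene group tied to the sulfur of a sulfonyl group. From that sulfur a vinyl link runs out to a benzene ring with neighbouring hydroxyl groups. In the chair, C5 on C6 is axial. The moving part is the ring itself, and every atom from C5 outward travels along with it. What happens here is a tetrahydropyran ring moving out of its chair. A forecast was written first, from the drawing and the motion alone, and the calculation came after it. Both geometries and energies were produced by OrbMol v2, a neural network potential.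

The forecaster began with the bare ring, judging that O7, with its shorter bonds to carbon and easier torsions, left it slightly softer than cyclohexane. It then took the start for the less favoured chair, with the sulfonylmethyl group pressing against axial hydrogens across the ring, but it mistakenly thought that the pressure fell chiefly on C4 and that O7, carrying no hydrogen, spared the ring a contact of that kind; in fact O7 is next to C6, and the group meets the axial hydrogens on both C3 and C4. Leaving the chair, it reasoned, relieved part of that contact and offered C5 a roomier, pseudo-equatorial place in the twist-boat. That lifted the start relative to the later structures and trimmed both the barrier and the final energy difference. The forecaster allowed that the sulfonyl oxygens might touch ring hydrogens weakly and that the sulfonyl dipole might turn against that of O7, but it judged that the flexible C5 linker adapted to whatever was lost or regained. The vinyl and catechol end it dismissed as a spectator. It committed to a slightly reduced barrier and a twist-boat lying above the start.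

Now for the calculation, and for the answer to your question. From the chair the ring goes over to a twist-boat. Gas-phase electronic energy is meant, measured from the first minimum. Starting out, the ring makes a climb of 1.3 kcal/mol to the saddle point. One initial conformer lies behind the barrier. On the barrier the forecaster offered 9.5 kcal/mol, which is 8.2 kcal/mol too high. Next, follow the shape of the ring along the path. The ring's puckering amplitude moves from 0.52 Å through 0.55 Å at the top of the barrier to 0.74 Å. The profile also gives 3.1 kcal/mol for the reverse step. The second minimum sits 1.8 kcal/mol below the first. On the end minus the start the forecaster said 4.2 kcal/mol, which is 6.0 kcal/mol too high. Two remarks about the numbers finish the lesson. The potential imitates ωB97M-V with def2-TZVPD. Whether this chair is the lower of the two was not computed. The step stops short of the inverted chair, which was left out.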